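Seeing `NC(=O)/C(O)=C(/N)O` go to `NC#CO` and `NC(=O)O`, the forecaster thought of a hydroxyl group sliding from one carbon to another while the skeleton falls apart. For my own bookkeeping, the labelled reaction is `N[C:4](=O)/[C:7](O)=[C:1](/N)[OH:2]>>N[C:1]#[C:7]O.N[C:4](=O)[OH:2]`. O2 is the hydroxyl oxygen on C1. C1 is double-bonded to C7, and C7 carries the amide carbon C4. C4-O2 forms, C7-C4 breaks, C1-O2 breaks. The reacting atoms C1, C7, C4 and O2 close a ring of four atoms at the transition state.

The forecast, retold briefly. The forecaster reasoned that a four-centre arrangement of this kind is orbitally awkward, since the oxygen would have to leave C1 and reach C4 while the carbon-carbon bond stretches. It reasoned that the product side should be costly, because a triple bond bearing two heteroatoms should be less stable than the conjugated starting material. The forecaster argued that the amino and hydroxyl groups on the alkyne carbons could donate into the developing triple bond, and that the groups on C4 could steady the developing carbamic acid carbon. These helpers were expected to keep the barrier from going up further, but the forecaster thought that they could not remove the cost of the four-centre topology. From the costly product side the forecaster inferred that the transition state should look like the products. C7-C4 was expected to be strongly stretched there, and C4-O2 was expected to be already fairly close to a bond.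

Now the calculation, geometry before energy. The saddle point is characterised by a single imaginary frequency of 374i cm-1. For the new bond to oxygen the optimised structure has a C4-O2 distance of 1.59 Å at the transition state, to be set beside a C4-O2 distance of 1.34 Å at the product end of the path. On that length, the blind forecast of 1.85 Å for C4-O2 at the transition state is 0.26 Å longer than the calculated value. The carbon-carbon bond starts from a C7-C4 distance of 1.43 Å at the reactant end of the path, and at the saddle point one finds a C7-C4 distance of 1.55 Å at the transition state. The forecast of 2.05 Å for C7-C4 is 0.50 Å longer than the calculated value. The third bond of the set goes from a C1-O2 distance of 1.33 Å at the reactant end of the path to a C1-O2 distance of 2.14 Å at the transition state. Which stretch carries the motion over the top? In the mode, C1-O2 makes up 71% of the stretching of the three forming and breaking bonds in the imaginary mode, while C7-C4 makes up 2% of the stretching of the three forming and breaking bonds in the imaginary mode.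

How far has each bond come? A note on terms: by bond order is meant the Wiberg bond order in the IAO basis, by charge the IAO charge, at B3LYP-D3(BJ)/def2-SVP. Bond by bond, C1-O2 has made 79% of its change in bond order at the transition state, C4-O2 has made 59% of its change in bond order and C7-C4 has made 30% of its change in bond order. Side by side, the bond order of C7-C4 at the transition state, 0.82, is larger than that of C1-O2, 0.24. The carbon-carbon bond of the future alkyne shows a C7-C1 bond order of 1.69 at the transition state. Over the set, the three forming and breaking bonds have made 56% of their change in bond order on average, and the computed structure has a synchronicity of 0.77 at the transition state. As to where the saddle point lies along the path, the blind forecast that the transition state would be late does not hold: this is a central transition state.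

Charges, noted in pairs for later. The migrating oxygen goes from O2 with a charge of -0.47 e at the reactant end of the path to O2 with a charge of -0.60 e at the transition state. The carbon it leaves goes from C1 with a charge of 0.34 e at the reactant end of the path to C1 with a charge of 0.11 e at the transition state.

Energies come at the end. Convention: what follows is electronic energy at M06-2X/def2-TZVP on geometries from B3LYP-D3(BJ)/def2-SVP in the gas phase wherever nothing else is named, with each barrier counted from the minimum at the reactant end of the path. Between the two ends the calculation gives a reaction energy of 39.1 kcal/mol in electronic energy between the minima at the two ends of the path at M06-2X/def2-TZVP//B3LYP-D3(BJ)/def2-SVP in the gas phase. Other functionals on the same geometries: I note a barrier in electronic energy above the minimum at the reactant end of the path at B3LYP-D3(BJ)/def2-SVP in the gas phase that comes to 84.7 kcal/mol. Then there is a barrier in electronic energy above the minimum at the reactant end of the path at ωB97M-V/def2-TZVP//B3LYP-D3(BJ)/def2-SVP in the gas phase that comes to 81.1 kcal/mol. The value to remember is a barrier in electronic energy above the minimum at the reactant end of the path at M06-2X/def2-TZVP//B3LYP-D3(BJ)/def2-SVP in the gas phase that comes to 84.9 kcal/mol. Against this number, the blind forecast of 62.0 kcal/mol for the barrier in electronic energy above the minimum at the reactant end of the path at M06-2X/def2-TZVP//B3LYP-D3(BJ)/def2-SVP in the gas phase lies 22.9 kcal/mol under the calculated value.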